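Student: How far does the barrier of this step depend on the level at which it is evaluated?

Tutor: Let us begin with the structures. The reactant is `C=C(C[CH:3]([OH:5])[CH3:8])[C:6](=O)[OH:9]`. C3 carries a hydroxyl group, O5 with H5, and the methyl carbon C8. C6 is the carbon of the carboxylic acid group, and O9 is the oxygen of its hydroxyl part. Between C3 and C6 lie a methylene group and the carbon that bears the terminal methylene end.

The products are `C=C(C[CH:3]=[O:5])[C:6](=O)[CH3:8]` and `[OH2:9]`. Reading one side against the other gives the bonds that change. C3-C8 breaks and C8-C6 forms, which moves the methyl group from the alcohol carbon to the acid carbon. O5-H5 breaks and O9-H5 forms, which hands the hydrogen to the acid's hydroxyl oxygen. C6-O9 breaks, so water leaves. C3-O5 rises to a double bond, and C3 ends as an aldehyde carbon while C6 ends as a methyl ketone carbon. At the saddle point the reacting atoms form a ring of six atoms.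

The saddle point and the minima on both sides of it were optimised at B3LYP-D3(BJ)/def2-SVP; each other level is a single point on those geometries. What does a change of level do to the barrier, and how high is the barrier at each level?

A convention comes before any energy: unless something else is named, an energy here is an electronic energy at B3LYP-D3(BJ)/def2-SVP in the gas phase, and a barrier is counted from the minimum at the reactant end of the path.

Now the shifts. For this saddle point, going from B3LYP-D3(BJ)/def2-SVP to M06-2X/def2-TZVP//B3LYP-D3(BJ)/def2-SVP, in electronic energy in the gas phase, raises the barrier, counted from the minimum at the reactant end of the path, by 5.6 kcal/mol. With the other level in turn, going from B3LYP-D3(BJ)/def2-SVP to ωB97M-V/def2-TZVP//B3LYP-D3(BJ)/def2-SVP, in electronic energy in the gas phase, raises the barrier, counted from the minimum at the reactant end of the path, by 5.2 kcal/mol.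

Then the barriers themselves, in the same order of levels: on the geometries optimised at B3LYP-D3(BJ)/def2-SVP, the saddle point's and those of the minima on both sides, the barrier in electronic energy above the minimum at the reactant end of the path in the gas phase comes to 87.8 kcal/mol at B3LYP-D3(BJ)/def2-SVP, 93.3 kcal/mol at M06-2X/def2-TZVP and 93.0 kcal/mol at ωB97M-V/def2-TZVP.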